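The question is what "the barrier" of the step below means when one saddle point can be quoted as several correct numbers.

The bonds to make and break are read off the labelled reaction `CO[C:1]([O:9][C@H:8](c1ccccc1)[CH:2]=[CH2:6])=[CH2:4]>>CO[C:1](=[O:9])[CH2:4][CH2:6]/[CH:2]=[CH:8]/c1ccccc1`: C4-C6 forms and O9-C8 breaks. Around them the drawing shifts the remaining bonds: C1-O9 rises to a double bond, C8-C2 rises to a double bond, C4-C1 drops to a single bond and C2-C6 drops to a single bond. The step drawn here, read from left to right, is a Claisen-type [3,3]-sigmatropic rearrangement of an allyl vinyl or allyl aryl ether, sulfide or amine.

In the reactant, O9 joins C1 to C8. C1 carries a methoxy group and is doubly bonded to the methylene end C4. C8 carries a phenyl group and is joined to C2, which is doubly bonded to the methylene end C6. The chain C4, C1, O9, C8, C2, C6 therefore has six atoms, and its two end atoms are the ones that bond. At the saddle point the reacting atoms form a ring of six atoms, with the shape of a chair.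

Three things are open: how high does the saddle point lie, from which minimum is that height counted, and what does the level of theory do to the number?

For the energies that answer these questions, unless something else is named, barriers are counted from the reactant at its lowest located minimum and given in electronic energy, in the gas phase, at ωB97M-V/def2-TZVP//B3LYP-D3(BJ)/def2-SVP. On that count, the calculation finds a 22.7 kcal/mol barrier in electronic energy above the reactant at its lowest located minimum at ωB97M-V/def2-TZVP//B3LYP-D3(BJ)/def2-SVP in the gas phase.

The path also has a starting point of its own, the minimum at its reactant end. Counted from there, the same saddle point carries a 19.2 kcal/mol barrier in electronic energy above the minimum at the reactant end of the path at ωB97M-V/def2-TZVP//B3LYP-D3(BJ)/def2-SVP in the gas phase.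

Now the level of theory, with the structures held fixed: one set of structures, the saddle point and the minima on both sides as optimised at B3LYP-D3(BJ)/def2-SVP, gives a barrier in electronic energy above the reactant at its lowest located minimum in the gas phase of 17.4 kcal/mol at B3LYP-D3(BJ)/def2-SVP, 23.2 kcal/mol at M06-2X/6-311+G(d,p), 20.6 kcal/mol at PBE0-D3(BJ)/def2-SVP and 22.7 kcal/mol at ωB97M-V/def2-TZVP. What does each change of method do, set against the level on which the geometries were optimised? Going from B3LYP-D3(BJ)/def2-SVP to M06-2X/6-311+G(d,p)//B3LYP-D3(BJ)/def2-SVP, in electronic energy in the gas phase, raises the barrier, counted from the reactant at its lowest located minimum, by 5.8 kcal/mol. Going from B3LYP-D3(BJ)/def2-SVP to PBE0-D3(BJ)/def2-SVP//B3LYP-D3(BJ)/def2-SVP, in electronic energy in the gas phase, raises the barrier, counted from the reactant at its lowest located minimum, by 3.2 kcal/mol.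

Where does the step lead? In the product, C1 carries the methoxy group and the carbonyl oxygen O9, and the phenyl group stands on C8, now doubly bonded to C2. The path has a -42.1 kcal/mol reaction energy in electronic energy between the minima at the two ends of the path at B3LYP-D3(BJ)/def2-SVP in the gas phase. The step has a -40.9 kcal/mol reaction energy in electronic energy between the minima at the two ends of the path at ωB97M-V/def2-TZVP//B3LYP-D3(BJ)/def2-SVP in the gas phase.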